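Read the reactant `C=[C:5]=[N:8]/[C:7](C)=[CH:9]/O` along its chain. C5 is the middle carbon of a cumulated unit: on one side it carries a terminal methylene end, on the other it is doubly bonded to N8. N8 is singly bonded to C7, which bears a methyl group and is doubly bonded to C9. C9 holds one hydrogen and the hydroxyl group.

What has to happen to reach `C=[C:5]1[N:8]=[C:7](C)[CH:9]1O`? C9-C5 forms, and that joins the two ends of the chain C5, N8, C7, C9, so a ring closes. Within the chain the drawn bonds change places. C7-C9 drops to a single bond. C7-N8 rises to a double bond. N8-C5 drops to a single bond. The methylene end on C5, the methyl group on C7 and the hydroxyl group on C9 keep their places, now as groups on the ring.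

What does the saddle point look like? There the reacting atoms form a ring of four atoms. Its geometry, and those of the minima on both sides of it, were optimised at B3LYP-D3(BJ)/def2-SVP in the gas phase; every other level named below is a single point on those same structures.

Two things are open. How high is the climb to this saddle point? And how does the answer move when the level is changed while the structures stay as they are?

A convention comes before any energy: what follows is electronic energy at B3LYP-D3(BJ)/def2-SVP in the gas phase wherever nothing else is named, with each barrier counted from the minimum at the reactant end of the path.

Take the change to the second level to begin with. Here, in electronic energy in the gas phase, the change from B3LYP-D3(BJ)/def2-SVP to M06-2X/def2-TZVP//B3LYP-D3(BJ)/def2-SVP moves the barrier, counted from the minimum at the reactant end of the path, by 0.5 kcal/mol, which counts as about the same.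

Then the change to the third level, again starting from the geometry's own. In this case, in electronic energy in the gas phase, the change from B3LYP-D3(BJ)/def2-SVP to ωB97M-V/def2-TZVP//B3LYP-D3(BJ)/def2-SVP lowers the barrier, counted from the minimum at the reactant end of the path, by 2.8 kcal/mol.

Now the heights themselves, in the same order of levels. For this ring closure, keeping the structures of the saddle point and of the minima on both sides as B3LYP-D3(BJ)/def2-SVP gave them, the barrier in electronic energy above the minimum at the reactant end of the path in the gas phase is 32.5 kcal/mol at B3LYP-D3(BJ)/def2-SVP, 31.9 kcal/mol at M06-2X/def2-TZVP and 29.7 kcal/mol at ωB97M-V/def2-TZVP.

One question is left: where does the ring lie in energy relative to the open chain? At the geometry's own level the calculation finds a reaction energy in electronic energy between the minima at the two ends of the path at B3LYP-D3(BJ)/def2-SVP in the gas phase that comes to 2.6 kcal/mol. The second level yields a reaction energy in electronic energy between the minima at the two ends of the path at M06-2X/def2-TZVP//B3LYP-D3(BJ)/def2-SVP in the gas phase that comes to -0.9 kcal/mol. The third level has a reaction energy in electronic energy between the minima at the two ends of the path at ωB97M-V/def2-TZVP//B3LYP-D3(BJ)/def2-SVP in the gas phase that comes to -4.1 kcal/mol.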